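Question: for the step `C[C:3](=O)[C@@H:7](O)/[C:9](C)=[CH:6]/O>>C[C:3](=O)[C@@H:6](O)/[C:9](C)=[CH:7]\O`, how high is the barrier, how long are the two changing carbon-carbon bonds at the saddle point, and where along the way does the transition state lie?

The forecaster's first thought on seeing the structures was that the acetyl group should travel along a frame of three carbons. The drawn structures say this much: C3, the carbonyl carbon of the acetyl group, sits on C7 in `C[C:3](=O)[C@@H:7](O)/[C:9](C)=[CH:6]/O`, and C7 also carries a hydroxyl group. C9 bears a methyl group and is doubly bonded to C6, whose own substituent is a hydroxyl group. In `C[C:3](=O)[C@@H:6](O)/[C:9](C)=[CH:7]\O` the acetyl group stands on C6. The bond C7-C3 breaks and C3-C6 forms, while the double bond moves to the other side of C9. The reacting atoms C3, C7, C9 and C6 make up a ring of four atoms at the transition state.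

The forecaster reasoned that the two ends of the frame were close to equivalent, since each would carry a hydroxyl group. It reasoned that the product would mirror the reactant, and that the transition state should therefore be central. The forecaster pictured the acyl carbon bridging both ends at roughly equal stretched distances. It expected the breaking bond to be marginally the longer of the two, since the migrating carbon was thought to lean toward the enol carbon. For the barrier, the forecaster argued that a shift of a carbon centre of this kind would be electronically disfavoured. It thought that the carbonyl oxygen, the methyl group and the two hydroxyl groups could each lend some help, but that the step should still not be cheap.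

Now the geometry. The bond that has to go starts from a C7-C3 distance of 1.54 Å at the reactant end of the path. At the optimised saddle point the new contact shows a C3-C6 distance of 2.01 Å at the transition state. For this bond, the forecast of 2.15 Å for C3-C6 came out 0.14 Å too long, which counts as a hit. The departing bond is found with a C7-C3 distance of 2.02 Å. The forecast of 2.20 Å for C7-C3 came out 0.18 Å too long. The saddle point carries a single imaginary frequency of 819i cm-1.

The next question is how far the bonds have come. A convention is needed here: charges are IAO charges and bond orders are Wiberg bond orders in the IAO basis, at B3LYP-D3(BJ)/def2-SVP. The acyl carbon is tied to the two ends of the frame by a C3-C6 bond order of 0.44 at the transition state and a C7-C3 bond order of 0.45. In terms of progress, C3-C6 has covered 46% of the way to its product bond order, and C7-C3 has covered 53% of the way to its product bond order. For the pair, the two forming and breaking bonds have made 50% of their change in bond order on average. On the place of the saddle point along the way, the blind forecast that the transition state would be central holds: this is a central transition state.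

What remains is the height. The energies are given as follows: barriers are counted from the minimum at the reactant end of the path; unless something else is named they are given in electronic energy, in the gas phase, at ωB97M-V/def2-TZVP//B3LYP-D3(BJ)/def2-SVP. The two minima are separated by a reaction energy in electronic energy between the minima at the two ends of the path at ωB97M-V/def2-TZVP//B3LYP-D3(BJ)/def2-SVP in the gas phase that comes to -0.2 kcal/mol. The climb from `CC(=O)[C@@H](O)/C(C)=C/O` to the saddle point is a barrier in electronic energy above the minimum at the reactant end of the path at ωB97M-V/def2-TZVP//B3LYP-D3(BJ)/def2-SVP in the gas phase that comes to 63.9 kcal/mol. As to the height, the blind forecast of 42.0 kcal/mol for the barrier in electronic energy above the minimum at the reactant end of the path at ωB97M-V/def2-TZVP//B3LYP-D3(BJ)/def2-SVP in the gas phase came out 21.9 kcal/mol too low.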